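Bonds to make and break, read off `C1CC1[N+:9](=[CH2:8])[CH-:6]/[CH:10]=[CH:1]\[CH3:2]>>C1CC1[N:9]([CH3:8])/[CH:6]=[CH:10]\[CH:1]=[CH2:2]`: H2-C8 forms and H2-C2 breaks. The step drawn here, read from left to right, is a [1,6] shift of hydrogen from a methyl group, cis to the dipole on the far carbon of the vinyl group, to the methylene end of a vinyl azomethine ylide, giving an N-methyl-1-aminodiene.

Left side: a vinyl azomethine ylide with a cyclopropyl group on N9, neutral overall, with a formal plus on N9 and a formal minus on C6. Right side: a neutral diene with no formal charges at all, and N9 is now a tertiary amine nitrogen. H2 starts as one of the three hydrogens on C2, the methyl carbon, and C2 ends up as the terminal methylene carbon of the diene with two hydrogens. C8 starts as a methylene carbon with two hydrogens, and H2 becomes the third hydrogen of its methyl group. The drawing rewrites the chain and the nitrogen end as well. N9-C8 drops to a single bond. C10-C6 rises to a double bond. C1-C10 drops to a single bond. C2-C1 rises to a double bond. On the left, C6 and C2 are drawn cis across C1-C10; on the right, N9 and C1 are drawn cis across C10-C6.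

The level is B3LYP-D3(BJ)/def2-SVP in the gas phase, for geometries and harmonic frequencies too; each reaction energy is the difference between the reactant and the product, each at its lowest located minimum: what the product side has, less what the reactant side has; the class is one in which one molecule becomes another. In electronic energy the reaction energy is -24.0 kcal/mol, with zero-point energy -22.9 kcal/mol: this step's correction comes to +1.1 kcal/mol. Zero-point energy is what vibrations hold even at absolute zero, and the correction is its change from the reactant side to the product side; no molecule is gained or lost here, so the correction reflects stiffer or softer vibrations, not more or fewer of them. Over 17,607 computed steps of every class in which one molecule becomes another (up to 26 non-hydrogen atoms), the corrections centre on a median of 0.0 kcal/mol, with four in five between -0.9 kcal/mol and +1.9 kcal/mol; without a class to go by, the rule by the count of molecules gives the estimate: the electronic reaction energy itself, with a margin of 1.9 kcal/mol. Within the class, over 127 counted steps, the correction has its median at +1.0 kcal/mol; +0.6 kcal/mol to +1.6 kcal/mol holds four of five; this step's own correction lies inside that range. Knowing the class sharpens the estimate: add 1.0 kcal/mol to the electronic reaction energy of a further step to reach the one with zero-point energy, margin 0.6 kcal/mol, and at least four in five of the counted corrections lie that near the median; a margin here is on the correction alone, not on the reaction energy's own accuracy; this class's margin exceeds half of its median correction (0.6 kcal/mol against 1.0 kcal/mol): four in five counted steps are corrected the same way, by anything from +0.6 kcal/mol to +1.6 kcal/mol, so the class's rule gives the sign rather than the amount. On this step the rule by the count of molecules adds nothing: -24.0 kcal/mol against -22.9 kcal/mol computed, 1.1 kcal/mol apart, inside the count's margin of 1.9 kcal/mol. Worked with the class's median, -24.0 kcal/mol plus 1.0 kcal/mol comes to -23.0 kcal/mol, which lies 0.1 kcal/mol from the computed -22.9 kcal/mol, inside the class's margin of 0.6 kcal/mol; on this step the class's rule is the closer of the two.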